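In `C1CC1[N+:7](=[CH2:3])[O-:1].FC(F)(F)[C:9]#[C:5]C(F)(F)F>>FC(F)(F)[C:9]1=[C:5](C(F)(F)F)[O:1][N:7](C2CC2)[CH2:3]1`, which bonds have to be made and which have to change as the two molecules become one?

As drawn, from left to right, this step is a 1,3-dipolar cycloaddition of a nitrone to an alkyne.

Two bonds have to be made: C3-C9 and O1-C5. Nothing breaks outright as drawn. C3-N7 drops to a single bond, and C9-C5 drops to a double bond.

Now take the molecules one at a time. The nitrone `[CH2:3]=[N+:7]([O-:1])C1CC1` has its nitrogen, N7, carrying the formal positive charge and three substituents. The methylene end, C3, is joined to it by the double bond and bears two hydrogens. The oxygen, O1, is joined to it by a single bond and carries the formal negative charge. The third substituent is a cyclopropyl group, a three-membered carbon ring that takes no part in the bond changes. The two reacting ends of this molecule are C3 and O1, with N7 between them.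

The alkyne `FC(F)(F)[C:9]#[C:5]C(F)(F)F` is symmetrical as drawn. C9 and C5 are the two carbons of the triple bond, and each bears one trifluoromethyl group and no hydrogen.

What is new in the product `FC(F)(F)[C:9]1=[C:5](C(F)(F)F)[O:1][N:7](C2CC2)[CH2:3]1` is a five-membered ring, closed through the two new bonds. The formal charges on N7 and O1 are gone, C5 now bears oxygen beside its trifluoromethyl group, C9 bears the methylene carbon beside its own, and N7 keeps the cyclopropyl group.

The geometries come from B3LYP-D3(BJ)/def2-SVP; the barriers, electronic energies in the gas phase, count from the complex of the two partners. From the separated molecules this step's barrier at B3LYP-D3(BJ)/def2-SVP reads -2.9 kcal/mol: the minus sign means that the saddle point lies below them; they first bind to a complex 10.0 kcal/mol below them, and from that complex the barriers here are counted. The depth of the complex is no sharp number here: in a double-zeta basis close partners borrow each other's basis functions, and that lowers both the complex and the transition state by a few kcal/mol against the separated molecules. At B3LYP-D3(BJ)/def2-SVP this step's barrier is 7.1 kcal/mol, at B3LYP-D3(BJ)/def2-TZVP 8.3 kcal/mol: a move by +1.2 kcal/mol. Over 230 steps of the class, computed alike, that change has a median of +2.1 kcal/mol; its middle eight tenths run from +1.3 kcal/mol to +2.6 kcal/mol: this step lies under the lower end of that span. In eight of ten or more of these steps the class's median, added to the barrier at B3LYP-D3(BJ)/def2-SVP, gave the barrier at B3LYP-D3(BJ)/def2-TZVP to within 0.8 kcal/mol: on a next step of the class computed alike allow for that much. For this step the sum did not come within the allowance: 9.2 kcal/mol, 0.9 kcal/mol from its barrier at B3LYP-D3(BJ)/def2-TZVP; without the median added the miss is 1.2 kcal/mol; this step is one of the 230 steps counted.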